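How high is the barrier when `O=[C:8]1[O:6][CH2:1][CH:3]=[CH:5][C@H:2]1c1ccccn1` gives up carbon dioxide, and what does its transition state look like?

Let us take that in the order somebody with only a pencil would. The forecaster could see the drawn structures, the list of bonds that change and the setting of the calculation. It could see no number from that calculation, neither an energy nor a distance. So we read the drawing in the same way. The reactant holds a six-membered ring. Walk around it from the ring oxygen O6: next comes the carbonyl carbon C8, then C2, which carries the pyridyl group, then the alkene carbons C5 and C3, and then the methylene carbon C1, which is bonded to O6. Two bonds of this ring are lost: C2-C8 breaks and C1-O6 breaks. C2-C5 rises to a double bond, C3-C1 rises to a double bond, and C5-C3 drops to a single bond. O6-C8 rises to a double bond as well. One product is carbon dioxide, `O=C=O`. The other is the diene `C=C/C=C/c1ccccn1`, which keeps the pyridyl group. The step drawn here, read from left to right, is a retro-hetero-Diels-Alder loss of carbon dioxide from a 3,6-dihydro-2-pyranone to a diene.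

Here the forecaster reasoned from the drawing toward a barrier, two distances and a shape. The forecaster reasoned that extrusions of this kind need harsh heating, and it expected the barrier to reflect that. It thought the pyridyl group on C2 should bring that barrier down somewhat. The forecaster expected the same group to stabilize the character developing at C2, so C2-C8 should stretch the most. The forecaster reasoned that the oxygen end would keep a partial bond for longer, because O6 would stay attached to the carbonyl carbon. It expected both bonds to stand well away from their equilibrium values at the transition state. The forecaster judged that the transition state would be central.

Now we can turn to the calculation, and we begin with the energies. Energies are given in electronic energy at ωB97M-V/def2-TZVP//B3LYP-D3(BJ)/def2-SVP in the gas phase, unless something else is named, and a barrier is counted from the reactant at its lowest located minimum. The overall balance of the step is a reaction energy in electronic energy between the separate, relaxed molecules of the two sides at ωB97M-V/def2-TZVP//B3LYP-D3(BJ)/def2-SVP in the gas phase that comes to -2.9 kcal/mol. The climb from the reactant to the saddle point comes out as a barrier of 42.8 kcal/mol in electronic energy above the reactant at its lowest located minimum at ωB97M-V/def2-TZVP//B3LYP-D3(BJ)/def2-SVP in the gas phase. The blind forecast of 38.0 kcal/mol for the barrier in electronic energy above the reactant at its lowest located minimum at ωB97M-V/def2-TZVP//B3LYP-D3(BJ)/def2-SVP in the gas phase lies 4.8 kcal/mol under the calculated value.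

Next we look at the saddle point itself, which carries a single imaginary frequency of 628i cm-1. Take the carbon-carbon bond of the ring. Along the path it runs from a C2-C8 distance of 1.54 Å at the reactant end of the path to a C2-C8 distance of 1.87 Å at the transition state. The forecast of 2.28 Å for C2-C8 is 0.41 Å longer than the calculated value. Now take the carbon-oxygen bond of the ring that has to open. Here the path runs from a C1-O6 distance of 1.43 Å at the reactant end of the path to a C1-O6 distance of 2.07 Å at the transition state. The forecast of 2.02 Å for C1-O6 is 0.05 Å shorter than the calculated value and counts as a hit. But the guess that C2-C8 would stretch the most does not hold: C1-O6 has lengthened more at the transition state. Along the whole route, along the path the bonds change in one stage.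

Distances are one way of describing this structure, and bond orders are another. The bond orders are of Wiberg's kind, in the IAO basis and the charges are IAO charges, at B3LYP-D3(BJ)/def2-SVP. In the ring, the saddle point has a bond order of 0.53 for C2-C8 at the transition state and a bond order of 0.33 for C1-O6. Around the carbon chain of the coming diene, the saddle point has a bond order of 1.28 for C2-C5, a bond order of 1.45 for C3-C1 and a bond order of 1.45 for C5-C3. The carbon dioxide unit in the making has a bond order of 1.52 for O6-C8. Now we can ask how far each breaking bond has travelled. C2-C8 has covered 44% of the way to its product bond order, and C1-O6 has covered 64% of the way to its product bond order. So the guess that the oxygen end would keep a partial bond for longer does not hold. The two breaking bonds have made 54% of their change in bond order on average. The motion over the saddle point divides in its own way: C2-C8 makes up 65% of the stretching of the two breaking bonds in the imaginary mode, and C1-O6 makes up 35% of the stretching of the two breaking bonds in the imaginary mode. The balance between the two bonds is expressed by a synchronicity of 0.81 at the transition state. As to the look of the transition state, the blind forecast that the transition state would be central holds: the transition state is central.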